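How far along its path does the saddle point of this step lie, and how does that compare with other steps of its kind?

Let us begin at the reactant end of the path, before any bond has started to change, and write the reaction as drawn: `Fc1cccc([CH2:4][CH2:1][O:2][CH:5]=[O:9])c1>>[OH:9][CH:5]=[O:2].Fc1cccc([CH:4]=[CH2:1])c1`. As drawn, from left to right, this step is an ester pyrolysis (syn elimination of an acid from a carboxylic or carbonic ester).

On the left stands one molecule, `[O:9]=[CH:5][O:2][CH2:1][CH2:4]c1cccc(F)c1`, a formate ester. Read it outward from the aromatic ring. A benzene ring carries a fluorine on one carbon and, meta to that fluorine, a two-carbon chain. The benzylic carbon of the chain is C4, a methylene carbon, and H4 is one of its two hydrogens. C4 is bonded to C1, the other methylene carbon, and C1 is bonded to O2, the single-bonded oxygen of the ester. O2 is bonded to C5, the formyl carbon, which carries one hydrogen and a double bond to O9. That names all six reacting atoms: H4, C4, C1, O2, C5 and O9.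

On the right stand two molecules. `O=CO` is formic acid, and `C=Cc1cccc(F)c1` is a styrene with the fluorine still meta to the vinyl group.

Now go through what has to change between those two ends. H4-C4 breaks, and the new bond H4-O9 forms. C1-O2 breaks, and this separates the carbon chain from the ester group. Three further bonds change their order in the drawn structures: C4-C1 rises to a double bond, O2-C5 rises to a double bond, and C5-O9 drops to a single bond. The two oxygens exchange roles. O2, single-bonded in the ester, is the carbonyl oxygen of the acid, while O9, the carbonyl oxygen of the ester, is the hydroxyl oxygen of the acid and carries H4.

Then look at what the reacting atoms bear. C4 carries the fluorinated aryl group, and it keeps that group and one hydrogen in the product. C1 carries two hydrogens at both ends of the path. C5 carries its one hydrogen at both ends as well. The aryl group on C4 is therefore the one carbon substituent on the reacting atoms beyond the chain itself. At the saddle point the reacting atoms form a ring of six atoms.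

Counted from the minimum at the reactant end of the path, the energies are electronic, at B3LYP-D3(BJ)/def2-SVP in the gas phase; how far a bond has come is measured by the share made of its change in Wiberg bond order from end to end of the path. The step has a barrier of 44.7 kcal/mol and a reaction energy of +8.1 kcal/mol. At the saddle point H4-O9 measures 1.26 Å (bond order 0.40), H4-C4 measures 1.36 Å (bond order 0.41) and C1-O2 measures 1.92 Å (bond order 0.43). At the saddle point the three forming and breaking bonds have come 54% of their way on the mean; its class, 208 steps computed alike, has a median of 53%, with eight of ten from 50% to 55%: this step lies at the upper edge of that span, within a point of its end. Up to a reaction energy of +8.8 kcal/mol, their median, these steps make up the less uphill half, with saddle points at a median of 52%; the other half at 53%: within a point of each other: in this class the two halves do not part; this step is of the less uphill half. The 154 classes computed alike, cut in three by their median reaction energies: in the most downhill third (-108.0 kcal/mol to -35.0 kcal/mol) the classes' saddle points lie at a median of 26%, in the middle third at 39%, in the third at the uphill end (-10.0 kcal/mol to +38.3 kcal/mol) at 51%; this step's class, at +8.8 kcal/mol, is of the last third; for related steps textbooks know this direction, the more downhill the earlier the saddle point, as the Hammond postulate. A next step of this step's class has 3 points to allow for around the class's median: eight of ten or more of its steps keep within that.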